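`FC(F)(F)c1ccc([C:1]2=[CH:7][C@H:6]3O[C@@H:2]2[CH:8]=[CH:4]3)cc1`

As drawn, a phenyl ring with a trifluoromethyl group at its para position sits on C1, and a bridging oxygen sits on C2 and C6. The whole reaction is `FC(F)(F)c1ccc([C:1]2=[CH:7][C@H:6]3O[C@@H:2]2[CH:8]=[CH:4]3)cc1>>FC(F)(F)c1ccc(-[c:1]2[cH:7][cH:6]o[cH:2]2)cc1.[CH:4]#[CH:8]`. As drawn, from left to right, this step is a retro-Diels-Alder loss of an alkyne from a 7-oxanorbornadiene to a furan.

The starting molecule is a bicycle with C2 and C6 as its bridgeheads, each carrying one hydrogen and the oxygen. Three bridges run between these two carbons: the oxygen alone, the two-carbon bridge of C1 and C7, and the two-carbon bridge of C8 and C4. Both carbon bridges hold a double bond. C1 bears the aryl group and stands directly on C2, while C7 bears one hydrogen and stands on C6. C8 and C4 bear one hydrogen each and nothing else, with C8 on C2 and C4 on C6. The aryl group sits on the bridge that stays, right next to a bridgehead, and the bare bridge is the one that leaves.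

Two bonds break, C6-C4 and C2-C8, and both are single bonds from a bridgehead into the bare bridge. No new connection between atoms is made in this step; everything else is a change of bond order. C8-C4 rises to a triple bond, and the two carbons leave as acetylene, each with its hydrogen. In the part that stays, C7-C1 drops to a single bond, while C6-C7 and C1-C2 each rise to a double bond. The five-membered ring of the oxygen, C2, C1, C7 and C6 is now a furan, with the aryl group still on C1 and one hydrogen on each of the other three carbons.

Counted from the reactant at its lowest located minimum: electronic energies, gas phase, geometries from B3LYP-D3(BJ)/def2-SVP throughout. At M06-2X/def2-TZVP this step's barrier is 38.0 kcal/mol, at ωB97M-V/def2-TZVP 41.6 kcal/mol: a move by +3.6 kcal/mol. The class's own record, 153 steps computed alike: a median move of +3.8 kcal/mol, eight of ten from +3.4 kcal/mol to +4.3 kcal/mol: this step lies inside that span. For a next step of this class computed alike: add the class's median to the barrier at M06-2X/def2-TZVP and allow for 0.5 kcal/mol: so near the sum came to the barrier at ωB97M-V/def2-TZVP in eight of ten or more of these steps. Held against this step: the sum, 41.8 kcal/mol, lies 0.2 kcal/mol from the barrier at ωB97M-V/def2-TZVP, 41.6 kcal/mol: inside the allowance.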